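Which atoms of these two molecules end up bonded to each other, and what sits on them?

Begin with the groups at the reacting atoms in `[CH:2]#[N+:7][CH2-:8].CC(=O)OC[C:5]#[C:1]C>>CC(=O)OC[C:5]1=[C:1](C)[CH2:8][N:7]=[CH:2]1`: C2 carries one hydrogen, C8 carries two hydrogens, C1 carries a methyl group, and C5 carries a methylene group tied through oxygen to an acetyl group.

As drawn, from left to right, this step is a 1,3-dipolar cycloaddition of a nitrile ylide to an alkyne.

The ylide on the left is a chain of three heavy atoms: C2 is triply bonded to N7, which bears the formal plus charge, and N7 is singly bonded to C8, which bears the formal minus charge. The alkyne is a chain of four carbons with C1 and C5 as its two inner atoms, joined by the triple bond, and the acetyl group makes it an ester. The right side holds one neutral molecule, built on a five-membered ring of C5, C1, C8, N7 and C2. Two bonds are new there. C2-C5 forms between the hydrogen-bearing end of the ylide and the alkyne carbon with the ester arm. C8-C1 forms between the methylene end of the ylide and the alkyne carbon with the methyl group. No bond is drawn as broken outright. C5-C1 drops to a double bond in the ring, and the triple bond between C2 and N7 is drawn double there, with N7 formally uncharged.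

The energies are electronic, in the gas phase; the two levels differ in how the energy is computed, not in the structures: the geometries are those of B3LYP-D3(BJ)/def2-SVP; by reaction energy is meant the difference between the separate, relaxed molecules of the two sides.

This step's reaction energy is -93.5 kcal/mol at B3LYP-D3(BJ)/def2-SVP and -96.4 kcal/mol at ωB97M-V/def2-TZVP, a shift of -2.9 kcal/mol.

For this class (296 counted steps), shifts run from -4.5 kcal/mol to -2.2 kcal/mol in eight cases of ten, with a median of -2.9 kcal/mol; this step, one of those counted, lies inside that span.

On a further step of the class, take 2.9 kcal/mol off the value at B3LYP-D3(BJ)/def2-SVP, and the result estimates that step's reaction energy at ωB97M-V/def2-TZVP, with a margin of 1.6 kcal/mol, as far as that span reaches from the median; the margin tells how well the one level can stand in for the other in this class, not how accurate either is.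

On this step -93.5 kcal/mol less 2.9 kcal/mol gives -96.4 kcal/mol, which is the value computed at ωB97M-V/def2-TZVP to the tenth.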